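How far does the barrier of one saddle point differ from one level of theory to the next?

Let us take one step and look at it as drawn: `CO[C:4]([CH:6]=[CH2:9])=[CH2:7].c1ccc([CH:1]=[S:5])cc1>>CO[C:4]1=[CH:6][CH2:9][S:5][C@@H:1](c2ccccc2)[CH2:7]1`. On the left, the methoxy group sits on C4, an inner carbon of the diene, and so stands next to the methylene end C7. The other methylene end, C9, is attached to C6, which carries a hydrogen. In the other reactant, the phenyl group sits on C1, the carbon of the double bond to S5. As drawn, from left to right, this step is a hetero-Diels-Alder reaction of a diene with a thiocarbonyl compound.

Now follow the atoms. C7 joins C1 and C9 joins S5, so two bonds form and a ring of six atoms closes in the product. C4-C6 rises to a double bond. C7-C4 drops to a single bond, C6-C9 drops to a single bond, and C1-S5 drops to a single bond.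

The saddle point was optimised at B3LYP-D3(BJ)/def2-SVP, as were the minima on both sides. At the saddle point the reacting atoms form a ring of six atoms, exo with phenyl as the reference group. Every other level here is a single point on those geometries.

So what happens to the barrier when the basis set is exchanged? What happens with another functional on the same geometries? And how high is each barrier then?

Unless the sentence names something else, read every energy as electronic energy at B3LYP-D3(BJ)/def2-SVP in the gas phase and every barrier as measured from the separated molecules.

Take the shifts one at a time, starting with the three levels that stay in the family of the geometry's own functional.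

Going from B3LYP-D3(BJ)/def2-SVP to B3LYP/6-31G(d)//B3LYP-D3(BJ)/def2-SVP, in electronic energy in the gas phase, raises the barrier, counted from the separated molecules, by 10.0 kcal/mol (this shift includes the effect of dropping the dispersion correction).

Now keep that basis set and add the dispersion term.

Going from B3LYP-D3(BJ)/def2-SVP to B3LYP-D3(BJ)/6-31G(d)//B3LYP-D3(BJ)/def2-SVP, in electronic energy in the gas phase, moves the barrier, counted from the separated molecules, by 0.3 kcal/mol: the two values count as about the same.

Next the basis set is exchanged once again.

Going from B3LYP-D3(BJ)/def2-SVP to B3LYP-D3(BJ)/def2-TZVP//B3LYP-D3(BJ)/def2-SVP, in electronic energy in the gas phase, raises the barrier, counted from the separated molecules, by 2.7 kcal/mol.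

The remaining two levels belong to a second functional, each with its own basis set.

Going from B3LYP-D3(BJ)/def2-SVP to ωB97X-D/6-311+G(d,p)//B3LYP-D3(BJ)/def2-SVP, in electronic energy in the gas phase, raises the barrier, counted from the separated molecules, by 5.9 kcal/mol.

For the other one of this pair, going from B3LYP-D3(BJ)/def2-SVP to ωB97X-D/def2-SVP//B3LYP-D3(BJ)/def2-SVP, in electronic energy in the gas phase, raises the barrier, counted from the separated molecules, by 4.7 kcal/mol.

With the shifts in hand, we can turn to the barriers themselves, in the same order, with the geometry's own level at the head.

Level after level on the same structures (the saddle point and the minima on both sides, from B3LYP-D3(BJ)/def2-SVP), the barrier in electronic energy above the separated molecules in the gas phase reads 5.3 kcal/mol at B3LYP-D3(BJ)/def2-SVP, 15.3 kcal/mol at B3LYP/6-31G(d), 5.0 kcal/mol at B3LYP-D3(BJ)/6-31G(d), 8.0 kcal/mol at B3LYP-D3(BJ)/def2-TZVP, 11.2 kcal/mol at ωB97X-D/6-311+G(d,p) and 10.0 kcal/mol at ωB97X-D/def2-SVP.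

Now the other end of the path, where the product stands against the reactants, again in the same order of levels.

The geometry's own level has a -35.8 kcal/mol reaction energy in electronic energy between the separate, relaxed molecules of the two sides at B3LYP-D3(BJ)/def2-SVP in the gas phase. Next stands a -27.4 kcal/mol reaction energy in electronic energy between the separate, relaxed molecules of the two sides at B3LYP/6-31G(d)//B3LYP-D3(BJ)/def2-SVP in the gas phase. After it come a -35.7 kcal/mol reaction energy in electronic energy between the separate, relaxed molecules of the two sides at B3LYP-D3(BJ)/6-31G(d)//B3LYP-D3(BJ)/def2-SVP in the gas phase and a -31.4 kcal/mol reaction energy in electronic energy between the separate, relaxed molecules of the two sides at B3LYP-D3(BJ)/def2-TZVP//B3LYP-D3(BJ)/def2-SVP in the gas phase. The second functional closes the series with a -39.1 kcal/mol reaction energy in electronic energy between the separate, relaxed molecules of the two sides at ωB97X-D/6-311+G(d,p)//B3LYP-D3(BJ)/def2-SVP in the gas phase and a -42.4 kcal/mol reaction energy in electronic energy between the separate, relaxed molecules of the two sides at ωB97X-D/def2-SVP//B3LYP-D3(BJ)/def2-SVP in the gas phase.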